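How far along its path does the saddle point of this step lie, and how does that stand among steps of its own kind?

Let us go slowly and start with the drawing: `N#Cc1cccc(-c2cn[c:5]([N:6]=[N+:9]=[N-:4])[n:8]c2)c1>>N#Cc1cccc(-c2cn[c:5]3[n:6][n:9][n:4][n:8]3c2)c1`. Look at what sits on and next to the reacting atoms. C5 is a ring carbon of a pyrimidine, and it carries the azide group through N6. On either side of C5 stands a ring nitrogen: N8, which bears a label, and a second one, which bears none. Next to N8 in the ring comes a carbon with a hydrogen on it. The azide chain runs N6, N9, N4, with a formal plus charge on the central N9 and a formal minus charge on the terminal N4. Across the pyrimidine from C5 stands the ring carbon that bears a phenyl ring, and that phenyl ring has a cyano group at its meta position. Neither the phenyl ring nor the cyano group is bonded to a reacting atom.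

The step drawn here, read from left to right, is an azide-tetrazole ring closure.

Now follow the atoms from left to right. All the reacting atoms belong to one molecule, so no second partner comes in. The terminal nitrogen N4 has one neighbour in the reactant, N9. The ring nitrogen N8 has two neighbours, C5 and a ring carbon. The new bond joins these two atoms: N8-N4 forms. No bond breaks. C5 keeps its three neighbours, N6 keeps C5 and N9, and N9 keeps N6 and N4. C5-N6 gains double-bond character in the same step. N9-N4, drawn as a double bond in the azide group, becomes a bond of the new ring, and its bond order goes down.

The product is `N#Cc1cccc(-c2cn[c:5]3[n:6][n:9][n:4][n:8]3c2)c1`. It has a five-membered tetrazole ring fused to the six-membered pyrimidine ring. The tetrazole ring is made up of C5, N6, N9, N4 and N8, and it shares C5 and N8 with the pyrimidine. The drawn product carries no formal charges, and the phenyl ring with its cyano group stays where it was, on the same pyrimidine carbon.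

Counted from the minimum at the reactant end of the path, the energies are electronic, at B3LYP-D3(BJ)/def2-SVP in the gas phase; how far a bond has come is measured by the share made of its change in Wiberg bond order from end to end of the path. 25.2 kcal/mol up to the saddle point, +7.1 kcal/mol from end to end of the path. At the saddle point N8-N4 measures 1.93 Å (bond order 0.48). There the forming bond has come 39% of its way; in its class, 382 steps computed alike, the median is 36% and eight of ten lie between 23% and 39%: this step lies at the upper edge of that span, within a point of its end. Of these steps the half with a reaction energy of +0.9 kcal/mol or under has its saddle points at a median of 25%, the other half at 38%: in this class the bonds have come less far at the saddle points of the steps with the lower reaction energies; this step is of the half with the higher reaction energies. Its class beside two others computed alike, in the order of their median reaction energies; each gives that median and the median of how far the bonds have come at the saddle points: 405 steps of the kind a 1,3-dipolar cycloaddition of a sulfine (a thiocarbonyl oxide) to an alkyne: -57.5 kcal/mol, 30%; 2,117 steps of the kind a Claisen-type [3,3]-sigmatropic rearrangement of an allyl vinyl or allyl aryl ether, sulfide or amine: -16.3 kcal/mol, 44%; this step's own class, 382 steps: +0.9 kcal/mol, 36%. On a next step of this step's class allow for 13 points to either side of the class's median: eight of ten or more of its steps lie within that; less far the lower that next step's reaction energy. At the more reliable ωB97M-V/def2-TZVP the median reaction energy for this step's class would be about -5 kcal/mol in place of +0.9 kcal/mol, so over half of the steps counted for it are downhill, not uphill. At ωB97M-V/def2-TZVP the median reaction energy for the 1,3-dipolar cycloaddition of a sulfine to an alkyne would be about -50 kcal/mol in place of -57.5 kcal/mol.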